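Which bonds are made and which are broken? In `CO[C:7](=[O:2])[N-:1][N+:6]#[C:8]c1cccc(C#N)c1>>CO[c:7]1[o:2][c:8](-c2cccc(C#N)c2)[n:6][n:1]1` nothing is drawn as breaking, and the one new bond is C8-O2. The step drawn here, read from left to right, is a ring closure of an N-acyl nitrile imine to a 1,3,4-oxadiazole. The ring closes through the carbonyl oxygen of the alkoxycarbonyl group on nitrogen, not through that group's alkoxy oxygen.

Now the groups on the reacting atoms. C8 carries the aryl ring with its cyano group and is triple-bonded to N6, which bears the formal positive charge. N1 bears the formal negative charge and is joined to C7. C7 holds the methoxy group and the double bond to O2. The drawn product holds a five-membered ring.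

The drawing leaves several things open. Does the path pass through an intermediate on the way to the ring? How close has O2 come to C8 at the saddle point? What is happening meanwhile to C8-N6, C7-O2 and N1-C7? Where between the two ends does the saddle point lie?

The path runs in one stage. The optimised structure has C8-O2 at 2.23 Å at the transition state, against C8-O2 at 1.37 Å at the product end of the path.

How much bonding does that distance carry? Bond orders are Wiberg bond orders in the IAO basis and charges are IAO charges, at B3LYP-D3(BJ)/def2-SVP. The new bond shows a C8-O2 bond order of 0.23 at the transition state; C8-O2 stands at 19% of its change in bond order. And the bonds around the closing ring? The calculation has a C8-N6 bond order of 2.17, a C7-O2 bond order of 1.56 and an N1-C7 bond order of 1.17. The transition state is early.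

What charge do the two ends of the new bond carry on the way there? The carbon end has a charge of 0.09 e on C8 at the reactant end of the path, beside a charge of 0.20 e on C8 at the transition state. The oxygen end has a charge of -0.49 e on O2 at the reactant end of the path, beside a charge of -0.47 e on O2 at the transition state.

How high is the saddle point, and how much does the answer depend on the functional? Barriers are counted from the minimum at the reactant end of the path; unless something else is named they are given in electronic energy with zero-point energy, in the gas phase, at B3LYP-D3(BJ)/def2-TZVP//B3LYP-D3(BJ)/def2-SVP. With the saddle point and the minima on both sides kept as optimised at B3LYP-D3(BJ)/def2-SVP, the barrier in electronic energy with zero-point energy above the minimum at the reactant end of the path in the gas phase comes to 8.4 kcal/mol at B3LYP-D3(BJ)/def2-SVP, 8.6 kcal/mol at M06-2X/6-31G(d), 8.2 kcal/mol at PBE0-D3(BJ)/def2-TZVP, 6.5 kcal/mol at ωB97M-V/def2-TZVP and 8.3 kcal/mol at B3LYP-D3(BJ)/def2-TZVP.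

What does a continuum medium do to that climb? Going from the gas phase to a conductor-like polarizable continuum model of toluene at B3LYP-D3(BJ)/def2-SVP, in electronic energy, raises the barrier, counted from the reactant at its lowest located minimum, by 1.6 kcal/mol. For the polar case, going from the gas phase to a conductor-like polarizable continuum model of acetonitrile at B3LYP-D3(BJ)/def2-SVP, in electronic energy, raises the barrier, counted from the reactant at its lowest located minimum, by 3.2 kcal/mol.

Where does the step end? The calculation closes the ring with a -22.9 kcal/mol reaction energy at B3LYP-D3(BJ)/def2-TZVP//B3LYP-D3(BJ)/def2-SVP in the gas phase, in electronic energy with zero-point energy, between the minima at the two ends of the path. On the same geometries the more reliable ωB97M-V/def2-TZVP puts this step's reaction energy about 11 kcal/mol lower than B3LYP-D3(BJ)/def2-TZVP does, which would make it about -34 kcal/mol with zero-point energy.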